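Look at what is on the board and read it with me: `C/[N+:2]([CH2-:5])=[CH:1]/c1ccccc1.Br[C:3]#[CH:8]>>C[N:2]1[CH2:5][CH:8]=[C:3](Br)[C@@H:1]1c1ccccc1`. Start with the first partner, `[CH2-:5]/[N+:2](C)=[CH:1]\c1ccccc1`. C1 carries a phenyl ring and one hydrogen, and it is joined by a double bond to N2. N2 bears the positive charge and a methyl group. Its other neighbour is C5, a methylene end that bears the negative charge. You have three atoms in a row, C1, N2 and C5, with the phenyl ring at one end and two hydrogens at the other. Now take the second partner, `[CH:8]#[C:3]Br`. C3 carries the bromine, C8 carries one hydrogen, and the two are joined by a triple bond.

Now compare the two sides of the arrow. On the right, C1 is bonded to C3 and C5 is bonded to C8: two bonds form, C1-C3 and C5-C8. The phenyl ring stays on C1, the bromine stays on C3 and the methyl group stays on N2, so you find the phenyl ring and the bromine on neighbouring carbons. C1-N2 drops to a single bond. C3-C8 is drawn triple on the left and double on the right. The product is drawn with a ring of five atoms. The step drawn here, read from left to right, is a 1,3-dipolar cycloaddition of an azomethine ylide to an alkyne.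

You will need two conventions from here on. The level is B3LYP-D3(BJ)/def2-SVP in the gas phase, the energies are given in electronic energy and a barrier is counted from the complex of the two partners, unless something else is named. For the bonds, bond orders are Wiberg bond orders in the IAO basis and charges are IAO charges. The path has a single stage. Walk along that path with me, from the two partners toward the ring.

Where does the transition state lie? The transition state is reached at 21% of the stretch of the path in which the bonds change. How far have the two forming bonds come at that transition state? The two forming bonds have made 16% of their change in bond order at the transition state, on average: by that measure (under 40% early, over 60% late) it is early; where it lies on the way, in per cent of the stretch, is another measure. And how high is it? The climb comes out as a barrier of 3.9 kcal/mol in electronic energy above the complex of the two partners at B3LYP-D3(BJ)/def2-SVP in the gas phase. Right beside it stands a barrier of 5.0 kcal/mol in electronic energy above the complex of the two partners at ωB97M-V/def2-TZVP//B3LYP-D3(BJ)/def2-SVP in the gas phase.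

Keep your eye on C1 and C3, and on C5 and C8, the pairs that end up bonded. Once 25% of the stretch of the path in which the bonds change lies behind, the electronic energy at B3LYP-D3(BJ)/def2-SVP in the gas phase has come to 3.8 kcal/mol above the complex of the two partners; C1-C3 measures 2.55 Å (bond order 0.18), C5-C8 measures 2.47 Å (0.23). Stay with C1-C3 and C5-C8. Once 98% of that stretch lies behind, the energy has come to -66.7 kcal/mol; C1-C3 measures 1.63 Å (bond order 0.92), C5-C8 measures 1.58 Å (0.96). From the point at 98% of that stretch the energy has 16.4 kcal/mol yet to fall to the minimum at the product end of the path. For the step as a whole the calculation gives a reaction energy of -83.1 kcal/mol in electronic energy between the minima at the two ends of the path at B3LYP-D3(BJ)/def2-SVP in the gas phase.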